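The methoxy member: `CO[C:5]1=[CH:2][CH:10]=[CH:1][CH2:6][S:4](=O)(=O)[CH2:9]1>>CO[C:5](/[CH:2]=[CH:10]\[CH:1]=[CH2:6])=[CH2:9].O=[S:4]=O`

The benzyl member: `O=[S:4]1(=O)[CH2:6][CH:1]=[CH:10][CH:2]=[C:5](Cc2ccccc2)[CH2:9]1>>O=[S:4]=O.c1ccc(C[C:5](/[CH:2]=[CH:10]\[CH:1]=[CH2:6])=[CH2:9])cc1`

Taken from left to right as drawn, the one reaction is a cheletropic loss of sulfur dioxide from a 2,7-dihydrothiepine 1,1-dioxide to a hexa-1,3,5-triene whose middle double bond is cis along the chain and so is the other.

The methoxy member and the benzyl member both start from one molecule, a seven-membered ring that holds one sulfur atom carrying two oxygens. Going round that ring, the atoms run C5, C2, C10, C1, C6, S4, C9 and back to C5. Both right-hand sides hold two molecules: sulfur dioxide and an open chain of six carbons with three double bonds. The same two bonds break in each reaction, C6-S4 and C9-S4. C6 and C9, the two carbons bonded to S4 on the left-hand side, are the two ends of the chain on the right-hand side. C6-C1, C10-C2 and C5-C9 each rises to a double bond, and C1-C10 and C2-C5 each drops to a single bond.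

The one group that is changed is the group on C5: methoxy, attached through its oxygen, in the methoxy member, and benzyl, attached through its methylene carbon, in the benzyl member. On both sides that group sits directly on an atom whose bonds change, C5 being an end of C5-C9 and of C2-C5. C5 has no bond to S4; on the left-hand side C9 lies between the two.

The four reaction energies are computed at B3LYP-D3(BJ)/def2-SVP for the gas phase; the structures of reactants and products were optimised once, at B3LYP-D3(BJ)/def2-SVP, and their harmonic frequencies come from that level too; which member has the lower, that is the more negative, reaction energy is said only for differences above 1.0 kcal/mol; both reaction energies are defined alike: the difference between the separate, relaxed molecules of the two sides, with the left-hand side subtracted; each free energy is that of ideal gases at 1 atm and 298.15 K; two product molecules have more free motion than the one reactant had, and only the free energy counts that gain of entropy.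

The methoxy member has a reaction energy of 12.8 kcal/mol in electronic energy, the benzyl member one of 17.2 kcal/mol; the methoxy member's reaction energy is the lower of the two, by 4.4 kcal/mol.

The methoxy member's reaction energy in free energy amounts to -5.0 kcal/mol, the benzyl member's to -0.7 kcal/mol: a difference of 4.3 kcal/mol, and the methoxy member lies lower.

The difference, the benzyl member's reaction energy less the methoxy member's, is itself a reaction energy: that of a formal exchange, the benzyl member's reaction run forwards and the methoxy member's run backwards.

On going from electronic energy to free energy the reaction energy of the methoxy member shifts by -17.8 kcal/mol, the one of the benzyl member by -17.9 kcal/mol; that takes the difference from +4.4 kcal/mol to +4.3 kcal/mol: a change of 0.1 kcal/mol.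

For this class the count runs over 128 pairs, which draw on 92 reactions: the median shift of a reaction energy is 17.9 kcal/mol in size, the median change of a difference 0.3 kcal/mol; eight in ten differences change by 0.7 kcal/mol or less; ranking is possible in electronic energy for 82 pairs: in free energy the ranking comes out the same in 75, opposite in none, too close to call in 7; this pair was itself counted.

For one more pair from the class, estimate the difference in free energy by the one in electronic energy; eight times out of ten the two lie within 0.7 kcal/mol; the ranking is kept in 75 of 82 ranked pairs; one reaction energy alone shifts by 17.9 kcal/mol in the median, at least double the 0.3 kcal/mol of a difference; the accuracy of the harmonic treatment is not what these counts test.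

The rule, applied to this pair, misses by 0.1 kcal/mol, within the 0.7 kcal/mol allowed; in electronic energy as in free energy, the lower reaction energy belongs to the methoxy member.

How often such an estimate holds was counted on some computed cases of the class; for further cases it may hold less often.

For steps of this kind the more reliable ωB97M-V/def2-TZVP puts the electronic reaction energy about 7 kcal/mol higher than B3LYP-D3(BJ)/def2-SVP does, which would make it about +20 kcal/mol for the methoxy member and about +24 kcal/mol for the benzyl member. In free energy that makes about +2 kcal/mol for the methoxy member and about +6 kcal/mol for the benzyl member, which is uphill, not downhill.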